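We start with what the forecaster could see: two structures, the bonds that change, the level, the medium and the question. What it could not see is any number from the calculation. So we put the same drawing on the board and stand where it stood. Here is the drawing: `O=[N+]([O-])c1cccc([N:2]=[N+:3]=[N-:5])c1.FC(F)C[C:4]#[CH:1]>>O=[N+]([O-])c1cccc(-[n:2]2[n:3][n:5][c:4](CC(F)F)[cH:1]2)c1`.

The step drawn here, read from left to right, is a 1,3-dipolar cycloaddition of an azide to an alkyne.

Partner A is `[N-:5]=[N+:3]=[N:2]c1cccc([N+](=O)[O-])c1`, which bears N2, N3 and N5, and partner B is `[CH:1]#[C:4]CC(F)F`, which bears C1 and C4.

Let us read the drawing slowly. On the left, N2 sits on a benzene ring, and that ring carries a nitro group two ring positions away. The azide runs as a chain from N2 through N3 to N5, with N5 at its free end. In partner B, C1 is the terminal carbon with its hydrogen, and C4 carries a methylene group, which leads on to a carbon with two fluorines. On the right stands a ring of five atoms, three nitrogens and two carbons. Two new bonds close that ring: N2-C1 forms, and N5-C4 forms. The nitro group and the fluorinated chain ride along untouched.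

Now the expectations. The forecaster reasoned that the nitro group would lower the empty orbital of the azide and favour its interaction with the filled orbital of the alkyne. The forecaster judged that the methylene would insulate the alkyne from the fluorines. The forecaster concluded that neither molecule would be strongly activated, and it expected the nitro group to lower the barrier slightly. The forecaster argued that the terminal nitrogen would be the more reactive end of the azide, because it would carry the larger orbital coefficient. It expected N5-C4 to be slightly shorter than N2-C1, with the two distances close to each other. The forecaster pictured the alkyne still close to linear, and it inferred a transition state midway between reactants and product.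

We turn to the calculation. What follows is electronic energy at ωB97X-D/def2-TZVP on geometries from B3LYP-D3(BJ)/def2-SVP in the gas phase, with each barrier counted from the complex of the two partners, wherever nothing else is named. The saddle point between the two minima carries a single imaginary frequency of 394i cm-1. Along the path the bonds change in one stage. How high is that pass? In the calculation, the barrier in electronic energy above the complex of the two partners in the gas phase, always with the saddle point and the minima on both sides as optimised at B3LYP-D3(BJ)/def2-SVP, comes to 20.9 kcal/mol at B3LYP-D3(BJ)/def2-SVP, 18.8 kcal/mol at B3LYP/6-31G(d), 22.4 kcal/mol at B3LYP-D3(BJ)/def2-TZVP, 26.8 kcal/mol at M06-2X/def2-TZVP and 26.5 kcal/mol at ωB97X-D/def2-TZVP. The blind forecast of 23.0 kcal/mol for the barrier in electronic energy above the complex of the two partners at ωB97X-D/def2-TZVP//B3LYP-D3(BJ)/def2-SVP in the gas phase came out 3.5 kcal/mol too low.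

Beyond the pass lies the product, and the whole step carries a reaction energy that comes to -66.1 kcal/mol in electronic energy between the minima at the two ends of the path at ωB97X-D/def2-TZVP//B3LYP-D3(BJ)/def2-SVP in the gas phase.

We look next at the frontier orbitals, one molecule at a time. Partner A has the HOMO of partner A at -7.0 eV at B3LYP-D3(BJ)/def2-SVP and the LUMO of partner A at -2.8 eV at B3LYP-D3(BJ)/def2-SVP. Partner B has the HOMO of partner B at -7.8 eV at B3LYP-D3(BJ)/def2-SVP and the LUMO of partner B at 0.7 eV at B3LYP-D3(BJ)/def2-SVP. Those four orbitals allow two pairings across the molecules. The gap from the HOMO of partner A to the LUMO of partner B at B3LYP-D3(BJ)/def2-SVP, 7.7 eV, is larger than the gap from the HOMO of partner B to the LUMO of partner A at B3LYP-D3(BJ)/def2-SVP, 5.0 eV.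

Now the geometry of the saddle point itself, starting at the terminal carbon. The optimised structure has N2-C1 measuring 2.21 Å at the transition state. The forecast of 2.23 Å for N2-C1 came out 0.02 Å too long, which counts as a hit. The same structure shows N5-C4 measuring 2.15 Å. For this second distance, the forecast of 2.17 Å for N5-C4 came out 0.02 Å too long, which counts as a hit. For scale, the finished ring has N2-C1 measuring 1.36 Å at the product end of the path and N5-C4 measuring 1.37 Å.

Lengths give us one ruler, and we want a second one for the bonds. One convention goes on the board for that: the charges are IAO charges and the bond orders are of Wiberg's kind, in the IAO basis, at B3LYP-D3(BJ)/def2-SVP. The new bonds stand at an N2-C1 bond order of 0.27 at the transition state and an N5-C4 bond order of 0.31. The drawn multiple bonds stand at an N3-N5 bond order of 2.11 and a C1-C4 bond order of 2.53. Between the two molecules, partner A has taken up 0.05 e of charge at the transition state, and partner B has given up 0.05 e of charge at the transition state.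

Set against the product, N2-C1 has covered 22% of the way to its product bond order at the transition state, and N5-C4 has covered 23% of the way to its product bond order. The two forming bonds have made 23% of their change in bond order on average, with a synchronicity of 0.97 at the transition state. That leaves the place of the saddle point along the path: the blind forecast that the transition state would be central does not hold: the transition state is early.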